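Question: which bonds change in `F[C:1]F.C1CC[C:9](C2OCCO2)=[CH:5]C1>>F[C:1]1(F)[C@H:5]2CCCC[C@@:9]12C1OCCO1`, how far have they come at the transition state, and how high is the barrier?

C1 is bonded to two fluorine atoms and to nothing else. C5 and C9 are the two doubly bonded carbons of a six-membered carbon ring. C5 carries one hydrogen and a ring methylene group as its neighbour. C9 carries a ring methylene group and a five-membered ring with two oxygen atoms, attached through the carbon that stands between those oxygens. The two ends of the double bond are therefore unlike. The drawing requires two new bonds, C1-C5 and C1-C9, and C5-C9 drops to a single bond. The product holds a three-membered ring fused to the six-membered one.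

The step drawn here, read from left to right, is an addition of a singlet carbene to an alkene (cyclopropanation). Partner A is `F[C:1]F`, which bears C1, and partner B is `[CH:5]1=[C:9](C2OCCO2)CCCC1`, which bears C5 and C9.

With one end of the double bond substituted and the other bearing hydrogen, do the two new bonds have the same length at the transition state? By bond order is meant the Wiberg bond order in the IAO basis, by charge the IAO charge, at B3LYP-D3(BJ)/def2-SVP. The optimised saddle point has lengths of 1.97 Å for C1-C5 and 2.53 Å for C1-C9 at the transition state. How far has each bond come? Its bonding shows C1-C5 with a bond order of 0.45, C1-C9 with a bond order of 0.33 and C5-C9 with a bond order of 1.44. C1-C5 has made 43% of its change in bond order, and C1-C9 has made 31% of its change in bond order. Where on the path does this structure lie? Along the path the bonds change in one stage, and the saddle point is early.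

Which partner gives electrons? Partner B has given up 0.18 e of charge at the transition state, and partner A has taken up 0.18 e of charge at the transition state. Of the two possible orbital pairings, the gap from the HOMO of partner B to the LUMO of partner A at B3LYP-D3(BJ)/def2-SVP, 4.1 eV, is smaller than the gap from the HOMO of partner A to the LUMO of partner B at B3LYP-D3(BJ)/def2-SVP, 8.7 eV.

The questions left concern energy. Barriers are counted from the complex of the two partners; unless something else is named they are given in free energy (harmonic, 1 atm), in the gas phase, at ωB97X-D/def2-TZVP//B3LYP-D3(BJ)/def2-SVP. What does it cost to bend each partner into shape? The electronic distortion energy of partner A at B3LYP-D3(BJ)/def2-SVP in the gas phase, 1.5 kcal/mol, is smaller than that of partner B, 6.9 kcal/mol. What do the bent partners offer each other in return? The calculation has an electronic interaction energy of -10.4 kcal/mol between the two distorted partners at the transition state at B3LYP-D3(BJ)/def2-SVP in the gas phase.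

How high is the step? It comes out with a barrier of 11.8 kcal/mol at ωB97X-D/def2-TZVP//B3LYP-D3(BJ)/def2-SVP in the gas phase, in free energy (harmonic, 1 atm), above the complex of the two partners. Where does it end? The path closes with a reaction energy of -40.0 kcal/mol at ωB97X-D/def2-TZVP//B3LYP-D3(BJ)/def2-SVP in the gas phase, in free energy (harmonic, 1 atm), between the minima at the two ends of the path.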